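Bonds to make and break, read straight off the drawing: `CC(C)[C-:9]([CH:3]=[CH2:8])[N+:1]#[C:7]C>>CC(C)[C:9]1=[CH:3][CH2:8][C:7](C)=[N:1]1`. As drawn, from left to right, this step is a 1,5-electrocyclisation of a C-vinyl nitrile ylide.

C7-C8 forms, and it is the one new bond; no bond is gone outright. The left side is an open chain: C9 carries the formal negative charge, N1 carries the formal positive charge, and N1 is triply bonded to C7. C9 also bears an isopropyl group and the vinyl group, C3 to C8, with C8 as its methylene end. C7 carries a methyl group. The right side is a neutral five-membered ring with one nitrogen in it. C3-C8 drops to a single bond. C9-C3 rises to a double bond. N1 and C7 share a double bond on this side, and C8 is a ring methylene between C3 and C7. Both formal charges are gone.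

Electronic energies in the gas phase are used throughout; both levels are run on one set of geometries, from B3LYP-D3(BJ)/def2-SVP; a reaction energy is the difference between the reactant and the product, each at its lowest located minimum. This step's reaction energy reads -48.6 kcal/mol at M06-2X/def2-TZVP and -52.6 kcal/mol at ωB97M-V/def2-TZVP; the shift is -4.0 kcal/mol. For this class (99 counted steps), the shift has a median of -3.9 kcal/mol, eight of ten from -4.2 kcal/mol to -3.2 kcal/mol; this step, one of those counted, lies inside that span. With a further step of this class in hand, the estimate of the reaction energy at ωB97M-V/def2-TZVP is the value at M06-2X/def2-TZVP less 3.9 kcal/mol; 0.7 kcal/mol is the margin, as far as that span reaches from the median; it is the shift's spread that the margin measures: how near either level comes to the true value is another matter. For this step the rule yields -48.6 kcal/mol less 3.9 kcal/mol, that is -52.5 kcal/mol, where ωB97M-V/def2-TZVP gives -52.6 kcal/mol; the difference, 0.1 kcal/mol, is inside the margin.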